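`Cl[C:6]([CH:2]=[C:10]=[O:7])=[O:1].CC[CH:9]=[O:4]>>CC[C@H:9]1[O:1][C:6](Cl)=[CH:2][C:10](=[O:7])[O:4]1`

`Cl[C:6]([CH:2]=[C:10]=[O:7])=[O:1].[CH2:9]=[O:4]>>Cl[C:6]1=[CH:2][C:10](=[O:7])[O:4][CH2:9][O:1]1`

The two reactions shown share their class: either one, taken from left to right as drawn, is a [4+2] cycloaddition of an alpha-oxoketene with a carbonyl compound to a 1,3-dioxin-4-one.

One group separates the two reactions: the ethyl member carries an ethyl group on C9, and the hydrogen member carries a hydrogen there. The left-hand side of each reaction holds two separate molecules. One is the same alpha-oxoketene in both, with the acid chloride carbon C6 joined through C2 to the ketene carbon C10. The other is a carbonyl compound with C9 as its carbonyl carbon and O4 as its oxygen: an aldehyde in the ethyl member, formaldehyde in the hydrogen member. The right-hand side of each reaction holds one molecule with a six-membered ring. That ring runs C9, O1, C6, C2, C10, O4 and back to C9. The right-hand side has two bonds that the left-hand side lacks: O1-C9 and C10-O4. C9-O4 drops to a single bond, O1-C6 drops to a single bond, and C2-C10 drops to a single bond, while C6-C2 rises to a double bond. No pair of bonded atoms ends up apart. On the left-hand side the changed group sits on the carbonyl carbon C9; on the right-hand side it sits on the same atom, now the ring carbon between O1 and O4. Either way it stands directly on an atom whose bonds change.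

Both reaction energies are defined alike: the difference between the separate, relaxed molecules of the two sides, with the left-hand side subtracted; a difference of 1.0 kcal/mol or less is too close to call; above that, the lower reaction energy is the more negative or less positive one; what is compared throughout is the electronic reaction energy in the gas phase; structures are not part of the comparison: reactants and products are those optimised at B3LYP-D3(BJ)/def2-SVP for both levels.

The reaction energies at B3LYP-D3(BJ)/def2-SVP are -22.2 kcal/mol (the ethyl member) and -24.5 kcal/mol (the hydrogen member); the two differ by 2.3 kcal/mol, with the hydrogen member the lower.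

At B3LYP-D3(BJ)/def2-TZVP the reaction energy of the ethyl member is -15.9 kcal/mol and that of the hydrogen member -18.9 kcal/mol: a difference of 3.0 kcal/mol, and the hydrogen member lies lower.

On paper, the hydrogen member's reaction forwards and the ethyl member's backwards add up to an exchange, whose energy is the hydrogen member's reaction energy less the ethyl member's.

Between B3LYP-D3(BJ)/def2-SVP and B3LYP-D3(BJ)/def2-TZVP the shifts in reaction energy are +6.3 kcal/mol for the ethyl member, +5.6 kcal/mol for the hydrogen member; the difference was -2.3 kcal/mol and becomes -3.0 kcal/mol: a change of 0.7 kcal/mol.

From 470 reactions of this class 828 pairs were formed and counted: one reaction energy shifts by 7.5 kcal/mol and a pair's difference by 0.5 kcal/mol (median sizes); in eight pairs out of ten the difference changes by 1.0 kcal/mol at most; a lower member can be named at B3LYP-D3(BJ)/def2-SVP in 555 pairs: at B3LYP-D3(BJ)/def2-TZVP the same member is lower in 506, the other in none, and the call is too close in 49; the pairs counted for the class include this pair.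

On a further pair from this class, no correction is applied: the difference at B3LYP-D3(BJ)/def2-SVP is taken over at B3LYP-D3(BJ)/def2-TZVP, and eight times out of ten that misses by 1.0 kcal/mol or less; the lower member stays the lower in 506 of 555 pairs that can be ranked; single reaction energies are shifted at least twice as much, 7.5 kcal/mol against 0.5 kcal/mol in the median; the 1.0 kcal/mol reflects how the differences scatter, not how accurate either level is.

This pair: a change of 0.7 kcal/mol in the difference, within the 1.0 kcal/mol that covers eight pairs in ten; at B3LYP-D3(BJ)/def2-SVP as at B3LYP-D3(BJ)/def2-TZVP, the lower reaction energy belongs to the hydrogen member.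

How often such an estimate holds was counted on some computed cases of the class; for further cases it may hold less often.

B3LYP-D3(BJ)/def2-TZVP puts the reaction energies too high: on the same geometries ωB97M-V/def2-TZVP gives -22.9 kcal/mol for the ethyl member and -25.1 kcal/mol for the hydrogen member.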